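The reactant `[CH3:4]C/[CH:3]=[C:6](/C)[C:5](C)=[O:8]` is an enone. The carbonyl carbon C5 bears a methyl group and the oxygen O8, and it is joined to C6, which carries a second methyl group and is drawn with a double bond to C3. On C3 sits an ethyl chain whose terminal carbon is C4, and H4 is one of the hydrogens on C4. The labelled form `C[C:5](=[O:8])/[C:6](C)=[CH:3]\C[CH3:4]` shows where each atom stands. In the product `C/[C:5]([OH:8])=[C:6](\C)[CH:3]1C[CH2:4]1` the oxygen has become a hydroxyl group and a three-membered ring hangs on the enol carbon C6. Reading the two structures against each other gives the list of changes. C4-H4 breaks. O8-H4 forms. C3-C4 forms, so C3, the methylene carbon of the chain and C4 make up a cyclopropane. C5-O8 drops to a single bond, C5-C6 rises to a double bond, and C3-C6 drops to a single bond. The reacting atoms O8, C5, C6, C3, C4 and H4 make a ring of six atoms at the transition state.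

From the structures alone, the forecaster reasoned that nothing activates the step. It reasoned that the hydrogen leaves an ordinary methyl group and that the product exchanges a carbonyl group and an alkene for an enol and a small ring, so the barrier should be very high. The forecaster judged the step to be strongly uphill and therefore expected a late transition state. The forecaster thought that the hydrogen transfer would be the easier part to prepare and that the ring closure would demand the greater distortion, so O8-H4 should change before C3-C4. It pictured a single transition state on a path that would nevertheless behave as two successive stages.

Two conventions are needed for following the path: barriers are counted from the minimum at the reactant end of the path; unless something else is named they are given in electronic energy, in the gas phase, at B3LYP-D3(BJ)/def2-SVP, and bond orders are Wiberg bond orders in the IAO basis. The place to look at is the top of the profile, where H4 stands between C4 and O8 while C3 and C4 face each other across the closing ring: at 35% of the stretch of the path in which the bonds change the electronic energy at B3LYP-D3(BJ)/def2-SVP in the gas phase is 61.0 kcal/mol above the minimum at the reactant end of the path, with C3-C4 at 2.08 Å (bond order 0.42), O8-H4 at 1.12 Å (0.55), C4-H4 at 1.54 Å (0.32). For the height of the climb the calculation gives a 61.0 kcal/mol barrier in electronic energy above the minimum at the reactant end of the path at B3LYP-D3(BJ)/def2-SVP in the gas phase. A second level on the same geometries gives a 64.2 kcal/mol barrier in electronic energy above the minimum at the reactant end of the path at ωB97M-V/def2-TZVP//B3LYP-D3(BJ)/def2-SVP in the gas phase. On the height, the blind forecast of 62.0 kcal/mol for the barrier in electronic energy above the minimum at the reactant end of the path at B3LYP-D3(BJ)/def2-SVP in the gas phase came out 1.0 kcal/mol too high, which counts as a hit. On the position of the saddle point, the blind forecast that the transition state would be late does not hold: judged by how far the bond changes have come, the transition state is central.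

How do the hydrogen transfer and the ring closure relate at this point? The calculation finds that O8-H4 is further along than C3-C4 at the transition state. On the sequence along the whole path, the blind forecast that O8-H4 would change before C3-C4 along the path has the numbers leaning in its favour: they put O8-H4 ahead at the transition state, though not by enough on every measure for a firm call.

Beyond the top, what remains to be looked at is the distance across the new ring and the remnant of the old bond to hydrogen. On the product side, at 76% of the stretch of the path in which the bonds change the electronic energy at B3LYP-D3(BJ)/def2-SVP in the gas phase is 46.7 kcal/mol above the minimum at the reactant end of the path, with C3-C4 at 1.80 Å (bond order 0.82), O8-H4 at 0.98 Å (0.76), C4-H4 at 1.81 Å (0.07). On the shape of the path, the blind forecast that the path would run in two stages does not hold: the path has a single stage.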